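Note to self, start from the drawing: `N=[C:2]=[CH:1][CH2:6]O>>[H]/N=[CH:2]/[CH:1]=[CH:6]/O`. The reacting atoms are a chain of three carbons plus one hydrogen, and the groups on them can be read straight off. C6 carries a hydroxyl group and two hydrogens, one of them H6; C1 carries one hydrogen; C2 carries no hydrogen and is double-bonded to a nitrogen that has one hydrogen of its own. The steps classed with this one are steps that start from one molecule, taken from a public data set and computed anew; they share one pattern of bonds with it: a carbon-hydrogen bond forms, a carbon-hydrogen bond breaks, a carbon-carbon single bond becomes a double bond and a carbon-carbon double bond becomes a single bond. The class takes in which changing bonds share an atom and leaves out all else in a structure; in size the members go up to 8 non-hydrogen atoms. The reactant `N=[C:2]=[CH:1][CH2:6]O` is a ketenimine with a hydroxymethyl group on C1: C2 stands between two double bonds, one to the nitrogen and one to C1, and a single bond joins C1 to C6. H6 is the atom that changes partner, from one end of the carbon chain to the other. C6-H6 breaks and C2-H6 forms. C1-C2 drops to a single bond, and C6-C1 rises to a double bond. At the saddle point C2, C1, C6 and H6 make up a ring of four atoms. The product `[H]/N=[CH:2]/[CH:1]=[CH:6]/O` is an imine joined to an enol: C2 now bears the former H6, and C6 now bears one hydrogen beside its hydroxyl group. The geometries come from B3LYP-D3(BJ)/def2-SVP; the barriers, electronic energies in the gas phase, count from the minimum at the reactant end of the path. +5.2 kcal/mol: by so much this step's barrier moves from B3LYP-D3(BJ)/def2-SVP, 54.3 kcal/mol, to ωB97M-V/def2-TZVP, 59.5 kcal/mol. In its class, 194 steps computed alike, the same change comes to +2.6 kcal/mol in the median and to between +1.6 kcal/mol and +4.5 kcal/mol in eight of ten: this step lies over the upper end of that span. For a next step of this class computed alike, add the class's median to its barrier at B3LYP-D3(BJ)/def2-SVP and allow 1.9 kcal/mol either way for the barrier at ωB97M-V/def2-TZVP: of the steps counted, eight of ten or more bear that out. Taken as it is, this step's barrier at B3LYP-D3(BJ)/def2-SVP misses the one at ωB97M-V/def2-TZVP by 5.2 kcal/mol; adding the median gives 56.9 kcal/mol and leaves 2.6 kcal/mol: outside the allowance. This step is one of the 194 steps counted.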